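In `O=C(C(F)(F)F)[C:7]#[N+:2][S-:4].FC(F)(F)[N:3]=[CH2:5]>>O=C(C(F)(F)F)[C:7]1=[N:2][S:4][N:3](C(F)(F)F)[CH2:5]1`, C7 carries a carbonyl group with a trifluoromethyl group on it, N3 carries a trifluoromethyl group of its own, and C5 is a methylene end. S4 stands at the end of the chain C7, N2, S4 with a formal negative charge, and N2 bears the formal positive charge. Two bonds form, C7-C5 and S4-N3. C5-N3 drops to a single bond, and C7-N2, drawn triple on the left, is drawn double on the right. The product holds a five-membered ring.

The step drawn here, read from left to right, is a 1,3-dipolar cycloaddition of a nitrile sulfide to an imine. This way round is one of two ways in which these two partners could add; calculation alone does not settle which way such partners take in an experiment.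

One saddle point stands between these ends. How high is it? Does that height stay put when other kinds of energy replace the bare electronic energy? Does it stay put across levels of theory, and with a continuum around the molecules?

The bare height comes first. To begin with, here the level is ωB97M-V/def2-TZVP//B3LYP-D3(BJ)/def2-SVP in the gas phase, energies are told in electronic energy and a barrier is measured from the separated molecules, save where something else is named. Counted that way, the calculation finds a barrier of 8.0 kcal/mol at ωB97M-V/def2-TZVP//B3LYP-D3(BJ)/def2-SVP in the gas phase, in electronic energy, above the separated molecules.

What do the vibrations add? Zero-point energy brings a barrier of 8.6 kcal/mol at ωB97M-V/def2-TZVP//B3LYP-D3(BJ)/def2-SVP in the gas phase, in electronic energy with zero-point energy, above the separated molecules. The enthalpy of activation is the heat content of the saddle point minus that of the separated molecules at a given temperature. For the enthalpy, the computed value is a barrier of 8.3 kcal/mol at ωB97M-V/def2-TZVP//B3LYP-D3(BJ)/def2-SVP in the gas phase, in enthalpy, above the separated molecules.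

What happens once free energy comes in? Its harmonic form gives a barrier of 21.6 kcal/mol at ωB97M-V/def2-TZVP//B3LYP-D3(BJ)/def2-SVP in the gas phase, in free energy (harmonic, 1 atm), above the separated molecules. Changing the standard state gives a barrier of 19.7 kcal/mol at ωB97M-V/def2-TZVP//B3LYP-D3(BJ)/def2-SVP in the gas phase, in free energy (harmonic, 1 M), above the separated molecules. Treating the low modes differently brings a barrier of 22.6 kcal/mol at ωB97M-V/def2-TZVP//B3LYP-D3(BJ)/def2-SVP in the gas phase, in free energy (low modes after Grimme, 1 atm), above the separated molecules. With that treatment and the other standard state, the calculation arrives at a barrier of 20.7 kcal/mol at ωB97M-V/def2-TZVP//B3LYP-D3(BJ)/def2-SVP in the gas phase, in free energy (low modes after Grimme, 1 M), above the separated molecules.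

How does the height respond to the level of theory? Side by side, one set of structures, the saddle point and the minima on both sides as optimised at B3LYP-D3(BJ)/def2-SVP, gives a barrier in electronic energy above the separated molecules in the gas phase of 3.9 kcal/mol at B3LYP-D3(BJ)/def2-SVP, 3.1 kcal/mol at PBE0-D3(BJ)/def2-SVP, 7.9 kcal/mol at ωB97X-D/def2-SVP and 8.0 kcal/mol at ωB97M-V/def2-TZVP. Set against the level of the geometries, in electronic energy in the gas phase, the change from B3LYP-D3(BJ)/def2-SVP to PBE0-D3(BJ)/def2-SVP//B3LYP-D3(BJ)/def2-SVP moves the barrier, counted from the separated molecules, by 0.8 kcal/mol: the two values count as about the same. Beside that, in electronic energy in the gas phase, the change from B3LYP-D3(BJ)/def2-SVP to ωB97X-D/def2-SVP//B3LYP-D3(BJ)/def2-SVP raises the barrier, counted from the separated molecules, by 4.0 kcal/mol.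

What does a continuum around the molecules do? At B3LYP-D3(BJ)/def2-SVP, in electronic energy, a conductor-like polarizable continuum model of acetonitrile in place of the gas phase raises the barrier, counted from the separated molecules, by 1.2 kcal/mol, and at B3LYP-D3(BJ)/def2-SVP, in electronic energy, the SMD (solvation model based on density) continuum model of acetonitrile in place of the gas phase raises the barrier, counted from the separated molecules, by 1.3 kcal/mol. Turning to the other solvent, at B3LYP-D3(BJ)/def2-SVP, in electronic energy, the SMD (solvation model based on density) continuum model of toluene in place of the gas phase raises the barrier, counted from the separated molecules, by 1.1 kcal/mol. With its second model, at B3LYP-D3(BJ)/def2-SVP, in electronic energy, a conductor-like polarizable continuum model of toluene in place of the gas phase moves the barrier, counted from the separated molecules, by 0.6 kcal/mol: the two values count as about the same.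

Where does the step lead? The path has a reaction energy of -29.9 kcal/mol at B3LYP-D3(BJ)/def2-SVP in the gas phase, in electronic energy, between the minima at the two ends of the path. The path has a reaction energy of -43.9 kcal/mol at ωB97M-V/def2-TZVP//B3LYP-D3(BJ)/def2-SVP in the gas phase, in electronic energy, between the minima at the two ends of the path.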